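`C/[N:4]=[N+:3](\C)[N-:1]C(=O)C(F)(F)F.c1cc([C:5]#[CH:2])co1`

The ring in which the bonds change has five atoms, N4, N3 and N1 of the azimine and C5 and C2 of the alkyne, as drawn in `C/[N:4]=[N+:3](\C)[N-:1]C(=O)C(F)(F)F.c1cc([C:5]#[CH:2])co1>>C[N:4]1[N:3](C)[N:1](C(=O)C(F)(F)F)[C:5](c2ccoc2)=[CH:2]1`. The azimine is an open chain of three nitrogens. N4, at one end, carries a methyl group and a double bond to N3; N3, in the middle, carries another methyl group and the formal positive charge; N1, at the other end, carries the formal negative charge and a trifluoroacetyl group, attached through its carbonyl carbon. The alkyne is a terminal one: C2 bears a hydrogen, and C5 is bound to a furan ring, at a ring carbon that is not adjacent to the ring oxygen. Two bonds form in this step: N4-C2 joins the methyl-bearing end of the chain to the terminal alkyne carbon, and N1-C5 joins the end with the trifluoroacetyl group to the carbon that bears the furan. N4-N3 drops to a single bond, and C2-C5 drops to a double bond. The product is a neutral five-membered ring of three nitrogens and two carbons, in which the formal charges of N3 and N1 are gone and C2 and C5 are joined to nitrogen on one side each.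

We have computed 47 reactions of this reaction's class ourselves and counted them into a card (the numbers of one class's reactions, counted together); as drawn, each of them is a 1,3-dipolar cycloaddition of an azimine to an alkyne; without exception they pair an azimine that bears methyl groups on its middle nitrogen and one end nitrogen and a group on the other, with a terminal alkyne; for each the path counted is the one that bonds the substituted carbon of the alkyne to the end nitrogen of the dipole that bears no methyl group; in all they have 15 to 19 non-hydrogen atoms. Energies are electronic energies at ωB97M-V/def2-TZVP//B3LYP-D3(BJ)/def2-SVP in the gas phase; a barrier counts from the separated molecules. 15.1 kcal/mol is the card's median barrier, and 11.3 kcal/mol to 17.7 kcal/mol holds eight of ten of its barriers. For a member left out, the estimate by the others' median lies 2.4 kcal/mol from its calculated barrier on the mean; it comes within two kcal/mol for 51% of the members. For this reaction the estimate, the median of the other members, is 15.0 kcal/mol. Computed for this reaction itself, the barrier is 15.8 kcal/mol. Held against the range that eight in ten of the card's barriers fill, this barrier lies inside it. Estimate and calculation lie 0.8 kcal/mol apart, the estimate too low; on the mean the card errs by 2.4 kcal/mol, so this miss is the smaller. At the saddle point, for N4-C2 eight of ten of the card's reactions have 1.96 Å to 2.06 Å, the card estimates 2.02 Å, and the calculation gives 1.92 Å; for N1-C5 eight of ten of the card's reactions have 2.24 Å to 2.46 Å, the card estimates 2.33 Å, and the calculation gives 2.67 Å. Which of the two forming bonds is the longer, the estimate has right: N1-C5.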